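The forecaster had the two drawn molecules, the product and the list of bonds that change, and nothing from the calculation: neither an energy nor a distance. To name the players, partner A is `COC(=O)[C:8](C#N)=[N+:9]=[N-:4]`, which bears N4, C8 and N9, and partner B is `[CH:3]#[C:2]OC`, which bears C2 and C3. In partner A the carbon C8 carries an ester group and a cyano group, and beyond it runs the chain of two nitrogens, N9 and then the terminal N4. In partner B a triple bond joins C2, which carries the methoxy group, to C3, which carries only a hydrogen. In the product C8 is tied to C2 and N4 to C3, so a ring of five atoms has closed, with C8 now bearing four substituents.

The forecaster reasoned that the cyano group and the ester group should make partner A hungry for electrons, with N4 as the end that would accept them. It reasoned that the methoxy oxygen would push electron density onto C3, so that C3 should be the end of partner B that attacks. From this pairing the forecaster expected N4-C3 to be the closer contact at the saddle point. It thought that C8-C2 would still be a long contact there, since to the forecaster C8 was encumbered by its two groups and C2 was the weaker donor of the two alkyne carbons. On the energy the forecaster argued that a good pairing of the partners should keep the climb small. It also thought that the stabilisation of partner A by its two groups would keep the climb from vanishing, and that giving up the conjugation at C8 would cost something. With both contacts still open, the forecaster pictured a saddle point that should come early on the path.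

Now to the computed geometry, beginning with the contact between the two carbons. The optimised saddle point has C8-C2 measuring 2.26 Å at the transition state. The forecast of 2.75 Å for C8-C2 came out 0.49 Å too long. The carbon-nitrogen contact comes next, with N4-C3 measuring 2.18 Å. For this distance, the forecast of 2.25 Å for N4-C3 came out 0.07 Å too long, which counts as a hit. At the other end of the path the ring shows C8-C2 measuring 1.51 Å at the product end of the path and N4-C3 measuring 1.41 Å.

How far have the bonds come at that point? A word on the bookkeeping: the charges are IAO charges and the bond orders are of Wiberg's kind, in the IAO basis, at B3LYP-D3(BJ)/def2-SVP. By that count C8-C2 stands at 27% of its change in bond order at the transition state, and N4-C3 stands at 27% of its change in bond order. The calculation also assigns a synchronicity of 1.00 at the transition state, and along the path the bonds change in one stage. On where the saddle point lies: the blind forecast that the transition state would be early holds: the saddle point is early.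

What does it cost to bring the two molecules into that shape? For everything that comes now, energies are given in electronic energy at ωB97M-V/def2-TZVP//B3LYP-D3(BJ)/def2-SVP in the gas phase, unless something else is named, and a barrier is counted from the complex of the two partners. Bending the partners into their saddle-point geometries has its price, and the electronic distortion energy of partner B at B3LYP-D3(BJ)/def2-SVP in the gas phase, 10.6 kcal/mol, is smaller than that of partner A, 22.0 kcal/mol. Against this stands an electronic interaction energy of -16.6 kcal/mol between the two distorted partners at the transition state at B3LYP-D3(BJ)/def2-SVP in the gas phase. On the orbital side, the gap from the HOMO of partner A to the LUMO of partner B at B3LYP-D3(BJ)/def2-SVP, 8.8 eV, is larger than the gap from the HOMO of partner B to the LUMO of partner A at B3LYP-D3(BJ)/def2-SVP, 3.7 eV. The ring closure itself comes with a reaction energy in electronic energy between the minima at the two ends of the path at ωB97M-V/def2-TZVP//B3LYP-D3(BJ)/def2-SVP in the gas phase that comes to -45.0 kcal/mol.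

That leaves the height of the climb. Keeping the structures of the saddle point and of the minima on both sides as B3LYP-D3(BJ)/def2-SVP gave them, the barrier in electronic energy above the complex of the two partners in the gas phase is 24.4 kcal/mol at B3LYP-D3(BJ)/def2-SVP, 26.3 kcal/mol at M06-2X/6-31G(d), 29.2 kcal/mol at M06-2X/def2-TZVP, 28.3 kcal/mol at ωB97X-D/6-311+G(d,p) and 27.0 kcal/mol at ωB97M-V/def2-TZVP. As to the barrier, the blind forecast of 14.0 kcal/mol for the barrier in electronic energy above the complex of the two partners at ωB97M-V/def2-TZVP//B3LYP-D3(BJ)/def2-SVP in the gas phase came out 13.0 kcal/mol too low.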